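In the reaction `C[C:7]1=[C:6](C(F)F)[O:5][C:8](=[O:1])[C:9]1=O>>C[C:7]([C:6](C(F)F)=[O:5])=[C:9]=O.[C-:8]#[O+:1]`, a methyl group stands on C7 and a difluoromethyl group on C6, and these two carbons are the ends of the one carbon-carbon double bond of the ring. The ring has five members: C7, C6, O5, C8 and C9. O5 is its only oxygen, joined to C6 on one side and to C8 on the other. C8 carries the carbonyl oxygen O1, and its neighbour C9 carries a second carbonyl oxygen, which bears no label, so the ring holds two adjacent carbonyl groups. C8 has three neighbours, O1, O5 and C9, and no substituent beyond them.

Reading across the arrow, C8 and O1 leave the ring as carbon monoxide, `[C-:8]#[O+:1]`. Two bonds must break for that, O5-C8 and C8-C9, and these are the two ring bonds at C8, so the ring opens and the remaining atoms form the chain `C[C:7](=[C:9]=O)[C:6](=[O:5])C(F)F`. At one end of the opened ring, O5-C6 rises to a double bond, which gives a ketone carbonyl next to the difluoromethyl group. At the other end, C9-C7 rises to a double bond and C7-C6 drops to a single bond, so C9 becomes the middle carbon of a ketene unit, with its oxygen on one side and C7 on the other. On the product side C8-O1 is drawn as a triple bond. As drawn, C8 and O1 bear formal charges of opposite sign in carbon monoxide, whereas the reactant and the other product bear none. The methyl and difluoromethyl groups stay on their carbons. What the drawings settle is which bonds change; how high the saddle point between the two sides lies is a question for the calculation.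

Each number in a solvent rests on single points at the gas-phase geometries, in electronic energy at B3LYP-D3(BJ)/def2-SVP, and is set against the gas phase; the barrier is counted from the minimum at the reactant end of the path; up to 0.5 kcal/mol counts as about the same. The calculation finds a barrier of 28.7 kcal/mol in the gas phase. The conductor-like model raises the barrier by 3.3 kcal/mol in acetonitrile and raises it by 1.8 kcal/mol in toluene. SMD raises the barrier by 4.6 kcal/mol in acetonitrile and raises it by 2.8 kcal/mol in toluene. Between the conductor-like model and SMD the barrier differs most for acetonitrile: by 1.3 kcal/mol, SMD's being the higher. By charge is meant the IAO charge. The labelled atoms are C6, C7, C8, C9, O5 and O1 as drawn, that is, the ring atoms and the carbonyl oxygen on C8; at them O5-C8 and C8-C9 break, O5-C6 and C9-C7 rise to double bonds, C7-C6 drops to a single bond, and C8-O1 is drawn as a triple bond on the product side. At the transition state the labelled atoms bear 0.11 e more charge, signs aside, than at the reactant end of the path. Take 100 steps computed alike whose labelled atoms bear over 0.10 e more charge, signs aside, at the transition state: acetonitrile in the conductor-like model lowers the barrier in 64 of them, leaves it about the same in 21 and raises it in 15; this step is among the 15 with the higher barrier; in SMD acetonitrile raises this step's barrier.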